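`CC[C@:8]1(CC#N)[CH2:5][C:9](=O)[O:6]1`

Reacting atoms, as drawn: C8 carries an ethyl group and a cyanomethyl group, with the cyano group one methylene away from C8; C5 is a methylene carbon; C9 is the carbonyl carbon of the lactone; and O6 is the ring oxygen between C8 and C9. Written out, the step is `CC[C@:8]1(CC#N)[CH2:5][C:9](=O)[O:6]1>>CC[C:8](CC#N)=[O:6].O=[C:9]=[CH2:5]`. The step drawn here, read from left to right, is a [2+2] cycloreversion of a beta-lactone to a ketene and a carbonyl compound.

The reactant `CC[C@:8]1(CC#N)[CH2:5][C:9](=O)[O:6]1` has a four-membered ring that runs C8, C5, C9, O6, and C8 is drawn as a stereocentre. Two bonds break, C5-C8 and O6-C9, and these two share no atom. C5-C9 rises to a double bond. C8-O6 rises to a double bond as well. C8 and O6 make up the carbonyl group of the ketone `CC[C:8](=[O:6])CC#N`, where C8 has three bonded neighbours in place of the four it has in the lactone. C5 and C9 are the two carbons of the ketene `[CH2:5]=[C:9]=O`, with C5 as its methylene end and C9 as its central carbon.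

A solvent model enters by single points alone, on the geometries optimised in the gas phase; all barriers rest on electronic energies from B3LYP-D3(BJ)/def2-SVP; every barrier is taken from the reactant at its lowest located minimum. For this step a barrier of 55.5 kcal/mol in a conductor-like polarizable continuum model of acetonitrile stands beside one of 55.6 kcal/mol in the SMD (solvation model based on density) continuum model of acetonitrile; the shift with the change of model is +0.1 kcal/mol. In the class as counted, 167 steps, the same change of model shifts the barrier by +0.5 kcal/mol in the median, and by +0.3 kcal/mol to +0.8 kcal/mol in eight of ten; this step, itself counted, lies below that span. When a further step of the class is taken up, the class's rule gives that step's barrier in the SMD model of acetonitrile as the one in the conductor-like model of acetonitrile plus 0.5 kcal/mol; the margin on that is 0.3 kcal/mol, the farthest that the span runs from its median; what the margin covers is the shift's spread among the counted steps, not a model's error; with 0.3 kcal/mol of margin on 0.5 kcal/mol, eight cases of ten share the sign of the shift, while its size runs from +0.3 kcal/mol to +0.8 kcal/mol. For the step at hand, 55.5 kcal/mol plus 0.5 kcal/mol gives 56.0 kcal/mol; computed in the SMD model of acetonitrile, the barrier is 55.6 kcal/mol, a distance of 0.4 kcal/mol, outside the margin; the barrier in the conductor-like model of acetonitrile, left as it is, lies 0.1 kcal/mol from the value computed in the SMD model of acetonitrile: nearer than the rule's estimate.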